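Which bonds change in the step `CCC[C:7]#[N+:6][S-:1].C=CC[CH:4]=[CH2:8]>>C=CC[C@H:4]1[S:1][N:6]=[C:7](CCC)[CH2:8]1`, and what sits at each reacting atom?

A propyl group sits on C7 of `CCC[C:7]#[N+:6][S-:1]`; C7 is triply bonded to N6, which bears the positive formal charge and carries S1, the terminal sulfur with the negative formal charge. In the diene `C=CC[CH:4]=[CH2:8]`, C8 is a methylene end, C4 bears one hydrogen and an allyl group, and C8-C4 is one of the two double bonds. As drawn, from left to right, this step is a 1,3-dipolar cycloaddition of a nitrile sulfide to an alkene.

The product side is one neutral molecule, `C=CC[C@@H:4]1[CH2:8][C:7](CCC)=[N:6][S:1]1`. Two bonds form: C7-C8 joins the propyl-bearing carbon to the methylene end, and S1-C4 joins the sulfur to the allyl-bearing carbon. C8-C4 drops to a single bond. C7-N6, triple on the left of the arrow, is drawn double on the right. No bond is broken outright, and both formal charges are gone from the drawing. The atoms S1, N6, C7, C8 and C4 make up a five-membered ring. C4 has become a stereocentre, drawn as a single configuration.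

A reaction energy is the difference between the separate, relaxed molecules of the two sides; the energies are electronic, in the gas phase; both levels are run on one set of geometries, from B3LYP-D3(BJ)/def2-SVP. For this step the calculation gives a reaction energy of -47.1 kcal/mol at B3LYP-D3(BJ)/def2-SVP and of -52.7 kcal/mol at ωB97M-V/def2-TZVP; that is a shift of -5.6 kcal/mol. Over 792 counted steps of this class, shifts run from -9.4 kcal/mol to -6.3 kcal/mol in eight cases of ten, with a median of -7.6 kcal/mol; this step is among those counted and lies over that span. On a further step of the class, the estimate of the reaction energy at ωB97M-V/def2-TZVP is the value at B3LYP-D3(BJ)/def2-SVP less 7.6 kcal/mol; the margin is 1.8 kcal/mol, that span's farthest reach from its median; that margin is on the change of level alone. Worked on this step, -47.1 kcal/mol less 7.6 kcal/mol makes -54.7 kcal/mol, against -52.7 kcal/mol at ωB97M-V/def2-TZVP, a gap of 2.0 kcal/mol, outside the margin.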